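Notes for later, reading the groups at the reacting atoms straight off the drawing: `[BH3-:1][NH3+:6].Cc1ccc(/[CH:2]=[N:9]/C)cc1>>[BH2:1][NH2:6].Cc1ccc([CH2:2][NH:9]C)cc1`. As drawn, from left to right, this step is a transfer of two hydrogens from an amine borane to an imine.

Left side, the amine borane `[BH3-:1][NH3+:6]`: B1 and N6 are bonded to each other, and the drawing puts a formal minus on B1 and a formal plus on N6. H1 is one of the three hydrogens on B1, and H6 is one of the three on N6. Also on the left, the imine `C/[N:9]=[CH:2]/c1ccc(C)cc1`: C2 is the imine carbon and bears a benzene ring with a methyl group para to it, while N9 bears a methyl group of its own.

The hydrogen from boron, H1, ends on carbon: H1-C2 forms and B1-H1 breaks. The hydrogen from nitrogen, H6, ends on the imine nitrogen: H6-N9 forms and H6-N6 breaks. Both new bonds sit on the two ends of the imine double bond, and C2-N9 drops to a single bond. The imine side ends as the secondary amine `C[NH:9][CH2:2]c1ccc(C)cc1`, in which N9 holds the former H6 and C2 is a methylene carbon holding the former H1. The other product is `[BH2:1][NH2:6]`, with two hydrogens each on B1 and N6. The formal charges of the left side are absent from both products.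

Each reaction energy is the difference between the separate, relaxed molecules of the two sides: what the product side has, less what the reactant side has; the class is one in which two molecules become two others; the geometries, the harmonic frequencies and the energies all come from one level, B3LYP-D3(BJ)/def2-SVP in the gas phase. This step's reaction energy is -23.1 kcal/mol in electronic energy and -21.4 kcal/mol with zero-point energy: a correction of +1.7 kcal/mol. Zero-point energy is what vibrations hold even at absolute zero: the correction is the product side's zero-point energy less the reactant side's. Whatever the class, over 2,071 computed steps in which two molecules become two others, the largest with 23 non-hydrogen atoms, the corrections have their median at +1.2 kcal/mol; -0.2 kcal/mol to +1.8 kcal/mol holds four in five; for a similar step of a class not counted here: add 1.2 kcal/mol to its electronic reaction energy; margin 1.4 kcal/mol. A step run backwards has the opposite correction, though, so that estimate holds only for steps like those counted. Counting this class alone, 127 steps give a median correction of +1.7 kcal/mol, four in five between +1.3 kcal/mol and +2.1 kcal/mol; this step's own correction lies inside that range. Knowing the class sharpens the estimate: add 1.7 kcal/mol to the electronic reaction energy of a further step to reach the one with zero-point energy, margin 0.4 kcal/mol, that range's farthest reach from its median; the margins told here describe the correction's spread, not the reaction energy's accuracy. On this step the coarser rule gives -21.9 kcal/mol against -21.4 kcal/mol computed: 0.5 kcal/mol apart, inside the coarser rule's margin of 1.4 kcal/mol. The class's rule on this step: -23.1 kcal/mol plus 1.7 kcal/mol gives -21.4 kcal/mol, which is the computed value to the tenth; here the class's rule comes nearer.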